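Bonds to make and break in `FC(F)(F)[C:3]#[N+:4][O-:1].O=[N+]([O-])/[CH:7]=[CH:5]/C(F)(F)F>>O=[N+]([O-])[C@@H:7]1[C:3](C(F)(F)F)=[N:4][O:1][C@H:5]1C(F)(F)F`: C3-C7 and O1-C5 are the two new bonds. No bond in the drawing breaks outright; everything else is a matter of bond order. As drawn, from left to right, this step is a 1,3-dipolar cycloaddition of a nitrile oxide to an alkene.

Now each partner, atom by atom. The nitrile oxide is `FC(F)(F)[C:3]#[N+:4][O-:1]`. Its reacting chain is C3, N4, O1: C3 is drawn triple-bonded to N4, N4 has a formal plus charge, and O1 has a formal minus charge. A trifluoromethyl group is attached to C3. The alkene is `O=[N+]([O-])/[CH:7]=[CH:5]/C(F)(F)F`. C7 and C5 share the double bond and each has one hydrogen. C7 bears the nitro group, C5 bears a trifluoromethyl group, and these two groups are drawn trans across the double bond. So all three reacting carbons carry a group, while O1 and N4 carry none.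

Next, which end goes to which. C3, the carbon of the nitrile oxide, bonds to C7, the carbon with the nitro group. O1 bonds to C5, the carbon with the trifluoromethyl group. C7-C5 drops to a single bond. C3-N4 is drawn triple in the reactant and double in the product. O1-N4 is drawn single on both sides.

The product is `O=[N+]([O-])[C@@H:7]1[C:3](C(F)(F)F)=[N:4][O:1][C@H:5]1C(F)(F)F`. Walking its ring: C3 is double-bonded to N4, N4 is bonded to O1, O1 to C5, C5 to C7, and C7 back to C3. The nitro group is on C7, next to C3. One trifluoromethyl group stays on C3, and the other is on C5, next to O1. So C7 stands between the two carbons that bear trifluoromethyl groups. C5 and C7 are drawn as stereocentres, each with one hydrogen. In the product, N4 and O1 are drawn with no formal charge, and the nitro group keeps its own pair of charges.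

Between these two ends lies the saddle point, where the reacting atoms C3, N4, O1, C5 and C7 form a ring of five atoms.

Energies are electronic, at B3LYP-D3(BJ)/def2-SVP in the gas phase, counted from the complex of the two partners; how far a bond has come means the share made of its change in Wiberg bond order between the path's two ends. The step has a barrier of 12.0 kcal/mol and a reaction energy of -41.0 kcal/mol. The saddle point in numbers: C3-C7 2.20 Å (bond order 0.29) and O1-C5 2.28 Å (bond order 0.23). 27%: so far, on the mean, the two forming bonds have come at the saddle point; over 1,461 steps of the class, computed alike, the median is 26%, and the middle eight tenths run from 21% to 31%: this step lies inside that span. These steps split at their median reaction energy, -34.6 kcal/mol: the more downhill half has its saddle points at a median of 24%, the other half at 29%: in this class the bonds have come less far at the saddle points of the more downhill steps; this step is of the more downhill half. From class to class: of the 87 classes computed alike, the third whose median reaction energies are the most downhill (-107.9 kcal/mol to -31.5 kcal/mol) has its classes' saddle points at a median of 27%, the middle third 39%, the third at the uphill end (-9.5 kcal/mol to +39.7 kcal/mol) 51%; this step's class, at -34.6 kcal/mol, is of the first third; for related steps textbooks know this direction, the more downhill the earlier the saddle point, as the Hammond postulate. Within 5 points of the median of this step's class: there lie eight of ten or more of its steps, and so much a next step of the class has to allow for; less far the more downhill that next step is. At the more reliable ωB97M-V/def2-TZVP the median reaction energy for this step's class would be about -45 kcal/mol in place of -34.6 kcal/mol.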